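`CO[C:7](=[CH2:4])[O:6][CH2:2][C:5](c1ccc(O)cc1)=[CH2:9]`

Student: What does swapping the 4-hydroxyphenyl group on C5 for a dimethylcarbamoyl group do to the barrier of this rearrangement?

Tutor: Start with what the drawing shows. The 4-hydroxyphenyl member is `CO[C:7](=[CH2:4])[O:6][CH2:2][C:5](c1ccc(O)cc1)=[CH2:9]`, and the dimethylcarbamoyl member is `CO[C:7](=[CH2:4])[O:6][CH2:2][C:5](C(=O)N(C)C)=[CH2:9]`. In each, C7 carries the methoxy group and is bonded to O6 and to the methylene end C4. O6 is bonded to C2, and C2 to C5, which also bears the methylene end C9. The two members differ in the group on C5 and in nothing else. C5 is in neither bond that forms or breaks, and it is bonded to C2 and to C9, one atom of each.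

The step is drawn as `CO[C:7](=[CH2:4])[O:6][CH2:2][C:5](c1ccc(O)cc1)=[CH2:9]>>CO[C:7]([CH2:4][CH2:9][C:5](c1ccc(O)cc1)=[CH2:2])=[O:6]`, and the other member as `CO[C:7](=[CH2:4])[O:6][CH2:2][C:5](C(=O)N(C)C)=[CH2:9]>>CO[C:7]([CH2:4][CH2:9][C:5](C(=O)N(C)C)=[CH2:2])=[O:6]`. C4-C9 forms and O6-C2 breaks. C7-O6 and C2-C5 rise to double bonds, and C4-C7 and C5-C9 drop to single bonds.

Here is what a forecaster expected from the structures. The forecaster reasoned that the half with the two oxygens would hold the electrons as O6-C2 loosened. It reasoned that the allyl half would become electron-poor at C2 and C9. It reasoned that a donating aryl ring on C5 would do little for that charge and would make C9 less willing to accept C4. The forecaster expected the dimethylamide group to do the opposite and to make C9 the end of an activated alkene. The forecaster assumed that conjugation in reactant and product alike would roughly cancel. The forecaster concluded that the dimethylcarbamoyl member should have the lower barrier, and it guessed a size for the gap.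

Unless something else is named, an energy here is an electronic energy at ωB97M-V/def2-TZVP on geometries from B3LYP-D3(BJ)/def2-SVP in the gas phase, and a barrier is counted from the reactant at its lowest located minimum. On the order of the two members, the blind forecast that the dimethylcarbamoyl member would have the lower barrier holds: the barrier in electronic energy above the reactant at its lowest located minimum at ωB97M-V/def2-TZVP//B3LYP-D3(BJ)/def2-SVP in the gas phase for the dimethylcarbamoyl member, 21.8 kcal/mol, is lower than that for the 4-hydroxyphenyl member, 23.2 kcal/mol. The blind forecast of 2.0 kcal/mol for the gap by which the dimethylcarbamoyl member would lie below the other, both barriers taken in electronic energy above the reactant at its lowest located minimum at ωB97M-V/def2-TZVP//B3LYP-D3(BJ)/def2-SVP in the gas phase, came out 0.6 kcal/mol too large, which counts as a hit. The barrier in electronic energy above the reactant at its lowest located minimum at ωB97M-V/def2-TZVP//B3LYP-D3(BJ)/def2-SVP in the gas phase of the 4-hydroxyphenyl member lies 1.4 kcal/mol above that of the dimethylcarbamoyl member.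

Now look at each transition state, one bond at a time. C9 is bonded to C5, and the bond to ask about now is C4-C9. C4-C9 at the transition state of the 4-hydroxyphenyl member, 2.43 Å, is longer than that bond at the transition state of the dimethylcarbamoyl member, 2.28 Å. C2 is the other neighbour of C5, and the next bond to ask about is O6-C2. O6-C2 at the transition state of the 4-hydroxyphenyl member, 1.84 Å, is longer than that bond at the transition state of the dimethylcarbamoyl member, 1.72 Å.

Distances are one measure, and bond orders are another. The bond orders are of Wiberg's kind, in the IAO basis, at B3LYP-D3(BJ)/def2-SVP. As for how far the bonds have come, the mean share of their change in bond order that the two forming and breaking bonds have made at the transition state of the dimethylcarbamoyl member, 34%, and that at the transition state of the 4-hydroxyphenyl member, 36%, are about the same. The transition state is early in both members. Within each member, O6-C2 and C4-C9 are about equally far along at the transition state of the dimethylcarbamoyl member, and at the transition state of the 4-hydroxyphenyl member, O6-C2 is further along than C4-C9. The synchronicity at the transition state of the 4-hydroxyphenyl member, 0.76, is smaller than that at the transition state of the dimethylcarbamoyl member, 0.94.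

The step ends at `C=C(CCC(=O)OC)c1ccc(O)cc1` for the 4-hydroxyphenyl member and at `C=C(CCC(=O)OC)C(=O)N(C)C` for the dimethylcarbamoyl member. The reaction energy in electronic energy between the separate, relaxed molecules of the two sides at ωB97M-V/def2-TZVP//B3LYP-D3(BJ)/def2-SVP in the gas phase for the dimethylcarbamoyl member, -39.1 kcal/mol, is lower than that for the 4-hydroxyphenyl member, -37.0 kcal/mol.

Does the O6-C2 distance at the transition state go along with the barrier in this pair?

In this pair the lower barrier in electronic energy above the reactant at its lowest located minimum at ωB97M-V/def2-TZVP//B3LYP-D3(BJ)/def2-SVP in the gas phase goes with the shorter O6-C2 distance at the transition state.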